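What can be read off the drawing before any number is asked for? The reactant is `COC[C@@](C)(N)C#N`, with labels `C[O:6][CH2:1][C@@:9](C)(N)[C:4]#N`. C9 is a quaternary carbon that bears a methyl group, an amino group, the cyano carbon C4 and the methylene carbon C1. C1 in turn is bonded to the ether oxygen O6, which also bears a methyl group. The products are `C=C(C)N` and `COC#N`.

Which bonds have to change? C9-C4 breaks and C1-O6 breaks, while O6-C4 forms. C9-C1 rises to a double bond in the product that keeps the amino group. The four reacting atoms C1, C9, C4 and O6 form a ring of four atoms at the transition state, and the cyano group is bonded to carbon on one side of the equation and to oxygen on the other.

What would one guess from the structures alone? The forecaster reasoned that a four-membered arrangement is costly, since the linear cyano carbon would have to bend to accept the oxygen. It thought that polarity should bring the cost down. The forecaster pictured the amino group donating into C9 as the cyano group leaves, so that the departing group would carry negative charge. On the geometry, the forecaster expected C9-C4 to be long and substantially broken at the saddle point. It reasoned that O6 would be a weak nucleophile toward C4, so the new bond should be the less developed of the two.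

What has to be known next is the geometry of the saddle point itself. The calculation gives O6-C4 at 1.50 Å and C9-C4 at 1.64 Å and C1-O6 at 1.94 Å at the transition state. On the new bond to oxygen: the forecast of 1.90 Å for O6-C4 is 0.40 Å longer than the calculated value. On the bond from the quaternary carbon to the cyano carbon: the forecast of 2.10 Å for C9-C4 is 0.46 Å longer than the calculated value.

Lengths of different kinds of bond are awkward to set side by side, and a common scale is needed; charges are IAO charges and bond orders are Wiberg bond orders in the IAO basis, at B3LYP-D3(BJ)/def2-SVP on the data set's geometries. On that scale, O6-C4 has made 65% of its change in bond order at the transition state, and C9-C4 has made 28% of its change in bond order. On these two bonds: the blind forecast that C9-C4 would be further along than O6-C4 at the transition state does not hold: O6-C4 is further along than C9-C4 at the transition state. What of the second breaking bond? For it, C1-O6 has made 55% of its change in bond order at the transition state, and at the transition state, C9-C4 is less advanced than C1-O6. The two breaking bonds differ in what is left of them, because the bond order of C9-C4 at the transition state, 0.72, is larger than that of C1-O6, 0.44. For the fourth bond of the ring the calculation gives a bond order of 1.14 for C9-C1 at the transition state.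

Does the picture of a cyano group leaving with negative charge find support in the charges? The calculation gives C4 with a charge of 0.20 e and C9 with a charge of 0.09 e, next to O6 with a charge of -0.32 e.

Which side does the saddle point look like? Here on average the three forming and breaking bonds stand at 49% of their change in bond order, and the transition state is central.

Only now does the question of height come up, and a convention must be fixed: what follows is electronic energy at B3LYP-D3/TZVP in the gas phase wherever nothing else is named, with each barrier counted from the reactant as the data set optimised it on its own. The energies are the RGD1 data set's own, at B3LYP-D3/TZVP; the set assigned the saddle point to this reaction with a trained classifier and reports no path followed from it at a DFT level; bond orders and charges are ours, at B3LYP-D3(BJ)/def2-SVP on the data set's geometries. The calculation gives a 73.9 kcal/mol barrier in electronic energy at B3LYP-D3/TZVP in the gas phase (above the reactant as the data set optimised it on its own). On the height: the blind forecast of 52.0 kcal/mol for the barrier in electronic energy at B3LYP-D3/TZVP in the gas phase (above the reactant as the data set optimised it on its own) lies 21.9 kcal/mol under the calculated value. How do the two sides compare? The calculation gives a reaction energy of 21.3 kcal/mol in electronic energy at B3LYP-D3/TZVP in the gas phase (between the molecules of the two sides, each as the data set optimised it on its own). For the way back, the two products face a 52.5 kcal/mol reverse barrier in electronic energy at B3LYP-D3/TZVP in the gas phase (above the separate products, each as the data set optimised it on its own).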